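In the step `N#CC[N:5]=[C:10]=[N:8]CC#N.C[C:2](=[O:4])[OH:3]>>C[C:2]([O:4]/[C:10]([NH:5]CC#N)=[N:8]\CC#N)=[O:3]`, which bonds have to be made and broken, and what stands at the atoms that react?

Two bonds have to be made, N5-H3 and C10-O4, and one has to be broken, O3-H3. As drawn, from left to right, this step is an addition of a carboxylic acid to a carbodiimide over a ring of six, giving the O-acylisourea.

The left side holds two molecules. One is the carbodiimide `N#CC[N:5]=[C:10]=[N:8]CC#N`: C10 stands between N5 and N8 with a double bond to each, and each of these nitrogens carries a methylene group that ends in a cyano group. The other is acetic acid, `C[C:2](=[O:4])[OH:3]`, in which C2 bears a methyl group, a double bond to O4 and a single bond to O3, and O3 holds H3.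

The right side holds one molecule, `C[C:2](=[O:3])[O:4]/[C:10](=[N:8]\CC#N)[NH:5]CC#N`. In it, C10 is bonded to three atoms: O4, N5 and, by a double bond, N8. N5-C10 drops to a single bond, and N5 carries the former H3, its methylene group and C10, while N8 carries no hydrogen. At the acid's carbon, O4-C2 drops to a single bond and C2-O3 rises to a double bond. O4 now bridges C2 and C10, and O3 is bonded to C2 alone.

The energies are electronic, in the gas phase; reaction energies are differences between the separate, relaxed molecules of the two sides; the geometries come from B3LYP-D3(BJ)/def2-SVP and stay the same at both levels. The reaction energy of this step is -20.2 kcal/mol at B3LYP/def2-SVP, -26.4 kcal/mol at B3LYP-D3(BJ)/def2-SVP; the shift is -6.2 kcal/mol. In this class, with 49 steps counted, shifts run from -6.6 kcal/mol to -4.8 kcal/mol in eight cases of ten, with a median of -5.4 kcal/mol; this step, one of those counted, lies inside that span. Given a further step of the class, take 5.4 kcal/mol off its reaction energy at B3LYP/def2-SVP to estimate the one at B3LYP-D3(BJ)/def2-SVP, allowing 1.2 kcal/mol (how far the span above reaches from its median); such a margin covers the move from one level to the other and says nothing of the error left at the second. Applied to this step, the rule turns -20.2 kcal/mol into -25.6 kcal/mol (less 5.4 kcal/mol); at B3LYP-D3(BJ)/def2-SVP the calculation gives -26.4 kcal/mol; 0.8 kcal/mol apart, inside the margin.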